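Look at what hangs on the reacting atoms in `COC(OC)[c:8]1[n:5][n:3][n:4](-c2ccccc2)[n:1]1>>COC(OC)[C:8]#[N+:1][N-:4]c1ccccc1.[N:5]#[N:3]`: C8 carries a carbon with two methoxy groups and one hydrogen on it, and N4 carries a phenyl ring. The step drawn here, read from left to right, is a loss of dinitrogen from a 2-substituted tetrazole to a nitrile imine. What stands on the left? A tetrazole, a five-membered ring of one carbon and four nitrogens, with no formal charge anywhere. Walk round it and you meet C8, N5, N3, N4 and N1, and N1 is bonded back to C8. And on the right? You have two molecules. One is dinitrogen, made of N3 and N5 alone. The other is the nitrile imine, an open chain that runs from the carbon with the two methoxy groups through C8 and N1 to N4, with the phenyl ring at its end. You will see a formal plus charge on N1 and a formal minus charge on N4. Which bonds are gone? Two bonds break: C8-N5 breaks, and N4-N3 breaks. These two cuts take the pair N5 and N3 out of the ring. Which bonds are new? Between atoms that were apart on the left, none. What you find on the right are two triple bonds as drawn: C8-N1 in the nitrile imine and N3-N5 in dinitrogen. On the product side, C8 has two neighbours, N1 and the carbon with the methoxy groups, and N4 has two as well, N1 and the phenyl ring. By reaction energy is meant the difference between the separate, relaxed molecules of the two sides; the comparison is of electronic energies in the gas phase; the two levels differ in how the energy is computed, not in the structures: the geometries are those of B3LYP-D3(BJ)/def2-SVP. At B3LYP-D3(BJ)/def2-SVP this step's reaction energy is 21.0 kcal/mol; at B3LYP-D3(BJ)/def2-TZVP it is 13.9 kcal/mol: a shift of -7.1 kcal/mol. Within the class, over 274 counted steps, the shift has a median of -7.1 kcal/mol, eight of ten from -7.6 kcal/mol to -6.4 kcal/mol; among those counted, this step lies inside that span. For a further step in this class, take 7.1 kcal/mol off the value at B3LYP-D3(BJ)/def2-SVP, and the result estimates that step's reaction energy at B3LYP-D3(BJ)/def2-TZVP, with a margin of 0.7 kcal/mol, as far as that span reaches from the median; the margin tells how well the one level can stand in for the other in this class, not how accurate either is. Worked on this step, 21.0 kcal/mol less 7.1 kcal/mol makes 13.9 kcal/mol: the value at B3LYP-D3(BJ)/def2-TZVP, to the tenth.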